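In the step `CC(=O)c1ccc(/[CH:4]=[CH:9]\[CH2:6][N:7]=[N+:5]=[N-:2])cc1>>CC(=O)c1ccc([C@H:4]([CH:9]=[CH2:6])[N:2]=[N+:5]=[N-:7])cc1`, a benzene ring is attached to the alkene carbon C4 and carries an acetyl group para to that attachment, and the azide group is attached through N7 to the methylene carbon C6.

As drawn, from left to right, this step is a [3,3]-sigmatropic shift of an allylic azide (Winstein rearrangement).

The reactant is a primary allylic azide: the double bond joins C4 and C9, and it is drawn cis, with the benzene ring and C6 on the same side. The product is an isomer, a secondary allylic azide in which the azide group stands on the benzylic carbon C4, while C9 and C6 make up a terminal vinyl group. The new bond is N2-C4, and the bond that is gone is N7-C6. C9-C4 drops to a single bond, and C6-C9 rises to a double bond. The two end atoms of the azide exchange roles: N2, the free terminal nitrogen of the reactant, is the atom bound to carbon in the product, and N7, bound to carbon in the reactant, is the free terminal nitrogen of the product. Each side of the step holds one molecule, made up of the same atoms. C4 is a stereocentre in the product, drawn as a single configuration, and the reactant has none.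

The two reaction energies told here are taken between the reactant and the product, each at its lowest located minimum, as the product side's energy less the reactant side's; geometries, harmonic frequencies and energies are all computed at B3LYP-D3(BJ)/def2-SVP in the gas phase; in this class one molecule becomes another. The electronic reaction energy of this step, 3.1 kcal/mol, becomes 2.4 kcal/mol with zero-point energy: the correction amounts to -0.7 kcal/mol. The correction is a change in zero-point energy, the energy that every vibration keeps even at absolute zero: no molecule is gained or lost here, so the correction reflects stiffer or softer vibrations, not more or fewer of them. Over 14,077 computed steps of every class in which one molecule becomes another (up to 26 non-hydrogen atoms), the correction has a median of 0.0 kcal/mol, and four in five lie between -0.9 kcal/mol and +1.8 kcal/mol; a step of an unknown class can go by its electronic reaction energy alone, give or take 1.8 kcal/mol. Set apart as this class, 108 counted steps show a median correction of -0.5 kcal/mol, with -0.9 kcal/mol to -0.3 kcal/mol for four in five; this step lies inside that range. The reaction energy with zero-point energy of a further step of this class is estimated by its electronic reaction energy less 0.5 kcal/mol, the margin being 0.4 kcal/mol, as far as that range reaches from the median; the margins told here describe the correction's spread, not the reaction energy's accuracy. Worked on this step, the rule by the count of molecules keeps 3.1 kcal/mol; computed: 2.4 kcal/mol; 0.7 kcal/mol apart, inside the count's margin of 1.8 kcal/mol. By the class's median, 3.1 kcal/mol less 0.5 kcal/mol, the estimate for this step is 2.6 kcal/mol: a gap of 0.2 kcal/mol to the computed 2.4 kcal/mol, inside the class's margin of 0.4 kcal/mol; on this step the class's rule is the closer of the two.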